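The question is this: for the step `CC(C)(C)C[c:7]1[n:6][n:9][n:3](C)[n:5]1>>CC(C)(C)C[C:7]#[N+:5][N-:3]C.[N:9]#[N:6]`, how high is the barrier, and which different numbers can rightly be quoted as that barrier?

C7-N6 and N3-N9 break, and no other bond is lost. In the products C7-N5 is drawn as a triple bond, and N9-N6 is the triple bond of the departing nitrogen molecule. The methyl group stays on N3, and the side chain with its tert-butyl end stays on C7. The five-membered ring of the reactant opens and leaves two molecules. As drawn, from left to right, this step is a loss of dinitrogen from a 2,5-disubstituted tetrazole to a nitrile imine.

What stays open can be put as questions. How high does the saddle point stand above the reactant? How far does that figure move from one kind of energy to the next? From which point is the count taken? And where does the step end?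

What follows is electronic energy at ωB97M-V/def2-TZVP on geometries from B3LYP-D3(BJ)/def2-SVP in the gas phase wherever nothing else is named, with each barrier counted from the reactant at its lowest located minimum. In bare electronic energy, the calculation finds a barrier of 50.3 kcal/mol in electronic energy above the reactant at its lowest located minimum at ωB97M-V/def2-TZVP//B3LYP-D3(BJ)/def2-SVP in the gas phase.

Zero-point energy is the next kind, and with it the step has a barrier of 46.5 kcal/mol in electronic energy with zero-point energy above the reactant at its lowest located minimum at ωB97M-V/def2-TZVP//B3LYP-D3(BJ)/def2-SVP in the gas phase. As a shift, going from electronic energy to electronic energy with zero-point energy at B3LYP-D3(BJ)/def2-SVP in the gas phase lowers the barrier, counted from the reactant at its lowest located minimum, by 3.7 kcal/mol.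

The enthalpy of activation is the enthalpy of the saddle point minus that of the reactant. Enthalpy places the step at a barrier of 47.1 kcal/mol in enthalpy above the reactant at its lowest located minimum at ωB97M-V/def2-TZVP//B3LYP-D3(BJ)/def2-SVP in the gas phase. As a shift, going from electronic energy to enthalpy at B3LYP-D3(BJ)/def2-SVP in the gas phase lowers the barrier, counted from the reactant at its lowest located minimum, by 3.1 kcal/mol.

Free energy comes next, and its harmonic form gives a barrier of 46.5 kcal/mol in free energy (harmonic, 1 atm) above the reactant at its lowest located minimum at ωB97M-V/def2-TZVP//B3LYP-D3(BJ)/def2-SVP in the gas phase. Put as a shift, going from electronic energy to free energy (harmonic, 1 atm) at B3LYP-D3(BJ)/def2-SVP in the gas phase lowers the barrier, counted from the reactant at its lowest located minimum, by 3.8 kcal/mol.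

With the low modes treated apart, the calculation has a barrier of 46.3 kcal/mol in free energy (low modes after Grimme, 1 atm) above the reactant at its lowest located minimum at ωB97M-V/def2-TZVP//B3LYP-D3(BJ)/def2-SVP in the gas phase. Going from electronic energy to free energy (low modes after Grimme, 1 atm) at B3LYP-D3(BJ)/def2-SVP in the gas phase lowers the barrier, counted from the reactant at its lowest located minimum, by 4.0 kcal/mol.

The standard state is the remaining setting. The harmonic route then gives a barrier of 46.5 kcal/mol in free energy (harmonic, 1 M) above the reactant at its lowest located minimum at ωB97M-V/def2-TZVP//B3LYP-D3(BJ)/def2-SVP in the gas phase, and the route with the treated low modes gives a barrier of 46.3 kcal/mol in free energy (low modes after Grimme, 1 M) above the reactant at its lowest located minimum at ωB97M-V/def2-TZVP//B3LYP-D3(BJ)/def2-SVP in the gas phase.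

The step starts from one molecule, so there are no two partners to count from. The end of the path offers a starting point of its own, and from there the climb comes to a barrier of 50.3 kcal/mol in electronic energy above the minimum at the reactant end of the path at ωB97M-V/def2-TZVP//B3LYP-D3(BJ)/def2-SVP in the gas phase.

Where does the step lead? The step has a reaction energy of 25.5 kcal/mol in electronic energy between the minima at the two ends of the path at ωB97M-V/def2-TZVP//B3LYP-D3(BJ)/def2-SVP in the gas phase. The calculation also shows a reaction energy of 24.1 kcal/mol in electronic energy between the minima at the two ends of the path at B3LYP-D3(BJ)/def2-SVP in the gas phase.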